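`C[C:8](C)=[CH:2][CH2:6][O:1][S@@:9](=O)c1ccc(F)cc1`

The ring in which the bonds change has five atoms at the saddle point, O1, C6, C2, C8 and S9, and the reaction that passes through it is `C[C:8](C)=[CH:2][CH2:6][O:1][S@@:9](=O)c1ccc(F)cc1>>C[C:8](C)([CH:2]=[CH2:6])[S:9](=O)(c1ccc(F)cc1)=[O:1]`. The step drawn here, read from left to right, is a [2,3] rearrangement of an allyl sulfinate to an allyl sulfone. In the reactant, S9 carries three groups as drawn: O1 on a single bond, a second oxygen on a double bond, and a para-fluorophenyl group. The drawing also gives S9 a defined configuration. O1 is joined to C6, a methylene carbon. C6 is joined to C2, which bears one hydrogen, and C2 is joined by a double bond to C8. C8 stands at the other end of the allyl chain and bears two methyl groups and no hydrogen. S9 and C8 share no bond in the reactant. One bond forms and one breaks: C8-S9 forms, joining sulfur to the carbon with the two methyl groups, and C6-O1 breaks, parting the allyl chain from its oxygen. C2-C6 rises to a double bond, C8-C2 drops to a single bond, and O1-S9 rises to a double bond. In the product, C8 is a carbon with four carbon or sulfur neighbours: S9, C2 and the two methyl groups. S9 now bears two doubly bonded oxygens, and C2 and C6 make up a new vinyl group on C8. Measured from the reactant at its lowest located minimum, the two barriers share one level, B3LYP-D3(BJ)/def2-SVP in the gas phase, which also gave geometries and harmonic frequencies; in this class one molecule passes through the saddle point. No vibration is ever at rest; what all of them keep at absolute zero is the zero-point energy, and its change enters the barrier. The electronic barrier of this step, 31.0 kcal/mol, becomes 29.6 kcal/mol with zero-point energy: the correction amounts to -1.4 kcal/mol. A median correction of -1.2 kcal/mol comes from 98 counted steps of the class; the range -1.5 kcal/mol to -0.9 kcal/mol covers four of five; the step told here lies inside that range. For a further step of the class: its electronic barrier less 1.2 kcal/mol, margin 0.3 kcal/mol: enough in at least four of five counted steps. The rule's answer for this step is 29.8 kcal/mol, the calculated barrier 29.6 kcal/mol; they part by 0.2 kcal/mol: inside the margin.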